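In `C[C:1](C)=[C:7]=O.C[C:8]1=[CH:4]C1>>C[C:1]1(C)[C:7](=O)[C@@H:4]2C[C@:8]12C`, C1-C8 forms, C7-C4 forms, C1-C7 drops to a single bond and C4-C8 drops to a single bond. As drawn, from left to right, this step is a [2+2] cycloaddition of a ketene with an alkene to a cyclobutanone. On the left stands dimethylketene, `C[C:1](C)=[C:7]=O`: C1 carries two methyl groups and is double-bonded to C7, and C7 is double-bonded to the oxygen. Its partner is methylcyclopropene, `C[C:8]1=[CH:4]C1`, a three-membered ring of C8, C4 and a methylene carbon, with the double bond between C8 and C4. C8 carries a methyl group and C4 carries one hydrogen. On the right stands one molecule, `C[C:1]1(C)[C:7](=O)[C@@H:4]2C[C@@:8]21C`, a bicyclic ketone. Its four-membered ring runs C1, C7, C4, C8 and shares C4-C8 with a three-membered ring whose third atom is the methylene carbon. C4 and C8 are drawn as stereocentres, and C1 is bonded to four carbons: C7, C8 and its two methyl groups. Reaction energies are differences between the separate, relaxed molecules of the two sides; the geometries come from B3LYP-D3(BJ)/def2-SVP and stay the same at both levels; the comparison is of electronic energies in the gas phase. For this step the calculation gives a reaction energy of -53.4 kcal/mol at B3LYP-D3(BJ)/def2-SVP and of -47.3 kcal/mol at B3LYP-D3(BJ)/def2-TZVP; the shift is +6.1 kcal/mol. For this class (85 counted steps), the same change of level shifts the reaction energy by +6.3 kcal/mol in the median, by +5.6 kcal/mol to +7.1 kcal/mol in eight of ten; among those counted, this step lies inside that span. For a further step of this class, the estimate of the reaction energy at B3LYP-D3(BJ)/def2-TZVP is the value at B3LYP-D3(BJ)/def2-SVP plus 6.3 kcal/mol; the margin is 0.8 kcal/mol (how far the span above reaches from its median); the margin is on the shift between the two levels alone, not on how accurate either level is. This step by the rule: -53.4 kcal/mol plus 6.3 kcal/mol comes to -47.1 kcal/mol; the calculation at B3LYP-D3(BJ)/def2-TZVP has -47.3 kcal/mol; 0.2 kcal/mol apart, inside the margin. This step's reaction energy is better taken from ωB97M-V/def2-TZVP, which on the same geometries gives -55.3 kcal/mol.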